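Two bonds have to break and two have to form in `FC(F)(F)c1cc[nH:8]c(=[S:6])c1.[OH2:5]>>FC(F)(F)c1cc[n:8]c([SH:6])c1.[OH2:5]`: H8-N8 and O5-H5 break, while H8-O5 and S6-H5 form. As drawn, from left to right, this step is a tautomerisation by a 1,3-proton shift over one relay molecule. Partner A is `FC(F)(F)c1cc[nH:8]c(=[S:6])c1`, which bears S6, H8 and N8, and partner B is `[OH2:5]`, which bears H5 and O5.

Now read the drawing with me. Partner A is a six-membered ring. N8 and the carbon bearing S6 are neighbours in that ring, and the trifluoromethyl group stands on the ring carbon opposite N8. You can trace two hydrogens: H8 passes from N8 to O5, and H5 passes from O5 to S6. So O5 takes one hydrogen and hands on another. What do you want to know next? How long are the four bonds at the saddle point?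

Start at the reactant end, where the calculation has H8-N8 measuring 1.04 Å at the reactant end of the path and O5-H5 measuring 0.98 Å. The optimised saddle point has lengths of 1.06 Å for H8-O5 and 1.66 Å for S6-H5 and 1.55 Å for H8-N8 and 1.21 Å for O5-H5 at the transition state. At the other end of the path you find H8-O5 measuring 0.99 Å at the product end of the path and S6-H5 measuring 1.36 Å.

Turn from lengths to a second measure: by bond order is meant the Wiberg bond order in the IAO basis, by charge the IAO charge, at B3LYP-D3(BJ)/ma-def2-SVP (with p functions on hydrogen). How far has each bond come? Take the hydrogen on N8: H8-N8 has made 79% of its change in bond order at the transition state, and H8-O5 has made 78% of its change in bond order. Along the path H8-O5 and H8-N8 change together. Now take H5: O5-H5 has made 46% of its change in bond order at the transition state, and S6-H5 has made 47% of its change in bond order. Where between reactant and product does this point lie? On average the four forming and breaking bonds stand at 63% of their change in bond order, and the saddle point is late.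

How high is the climb? The level is ωB97M-V/def2-TZVP//B3LYP-D3(BJ)/ma-def2-SVP (with p functions on hydrogen) in a conductor-like polarizable continuum model of water and the energies are given in electronic energy, unless something else is named; a barrier is counted from the complex of the two partners; the geometries were optimised in that medium too. The calculation gives a barrier above the complex of the two partners, in electronic energy at ωB97M-V/def2-TZVP//B3LYP-D3(BJ)/ma-def2-SVP (with p functions on hydrogen) in a conductor-like polarizable continuum model of water that comes to 17.8 kcal/mol. And where does the step end? Computed, it ends with a reaction energy between the minima at the two ends of the path, in electronic energy at ωB97M-V/def2-TZVP//B3LYP-D3(BJ)/ma-def2-SVP (with p functions on hydrogen) in a conductor-like polarizable continuum model of water that comes to 7.3 kcal/mol.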